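In `Br[C:5]#[N+:1][O-:4]` the carbon C5 bears a bromine atom and is joined through N1 to the terminal oxygen O4, which carries the formal negative charge. In `N#CCOC(=O)[CH:2]=[CH2:3]` the alkene carbon C2 bears the ester group, whose oxygen carries a cyanomethyl tail, while C3 is an unsubstituted methylene end. The bonds C5-C3 and O4-C2 form in the same step, and the product `N#CCOC(=O)[C@H]1CC(Br)=NO1` contains a ring of five atoms with the ester group on the carbon next to the ring oxygen. At the saddle point the reacting atoms form a ring of five atoms, and the ester carbonyl group is s-cis to the reacting C2-C3 double bond.

The forecaster reasoned that the s-cis shape would keep the ester conjugated with the alkene during the approach. It reasoned that bromine would make the dipole carbon more electrophilic, and that this would help only slightly since both partners would then be short of electrons. The barrier was therefore expected to lie where the forecaster thought barriers of related additions to terminal alkenes usually lie. For the reaction energy the forecaster argued that two pi bonds would be traded for two sigma bonds and a ring, so a strong release of energy was expected.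

A convention comes before any energy: what follows is electronic energy at ωB97M-V/def2-TZVP on geometries from B3LYP-D3(BJ)/def2-SVP in the gas phase wherever nothing else is named, with each barrier counted from the separated molecules. The saddle point stands as a 7.1 kcal/mol barrier in electronic energy above the separated molecules at ωB97M-V/def2-TZVP//B3LYP-D3(BJ)/def2-SVP in the gas phase. On the height of the climb, the blind forecast of 13.0 kcal/mol for the barrier in electronic energy above the separated molecules at ωB97M-V/def2-TZVP//B3LYP-D3(BJ)/def2-SVP in the gas phase was 5.9 kcal/mol too high. The blind forecast of -46.0 kcal/mol for the reaction energy in electronic energy between the separate, relaxed molecules of the two sides at ωB97M-V/def2-TZVP//B3LYP-D3(BJ)/def2-SVP in the gas phase was 8.0 kcal/mol too high.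

The same saddle point can be quoted in other kinds of energy. As the next kind is taken up, going from electronic energy to electronic energy with zero-point energy at B3LYP-D3(BJ)/def2-SVP in the gas phase moves the barrier, counted from the separated molecules, by 0.7 kcal/mol, which counts as about the same. With thermal terms, going from electronic energy to enthalpy at B3LYP-D3(BJ)/def2-SVP in the gas phase moves the barrier, counted from the separated molecules, by 0.1 kcal/mol, which counts as about the same. The free energy of activation is the difference in free energy between the transition state and the reactants, and it is the quantity that enters the rate constant. The saddle point then stands as a 19.7 kcal/mol barrier in free energy (harmonic, 1 atm) above the separated molecules at ωB97M-V/def2-TZVP//B3LYP-D3(BJ)/def2-SVP in the gas phase. According to the frequencies, going from electronic energy to free energy (harmonic, 1 atm) at B3LYP-D3(BJ)/def2-SVP in the gas phase raises the barrier, counted from the separated molecules, by 12.6 kcal/mol. With the other treatment of the low modes, going from electronic energy to free energy (low modes after Grimme, 1 atm) at B3LYP-D3(BJ)/def2-SVP in the gas phase raises the barrier, counted from the separated molecules, by 13.0 kcal/mol. Changing the standard state as well leaves an 18.2 kcal/mol barrier in free energy (low modes after Grimme, 1 M) above the separated molecules at ωB97M-V/def2-TZVP//B3LYP-D3(BJ)/def2-SVP in the gas phase.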